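Six atoms make up the ring of reacting atoms at the saddle point of this step: `C[C:6](C)=[CH2:1].O[CH:2](O)[CH3:5]>>O[C:2](O)=[CH2:5].C[CH:6](C)[CH3:1]`. The class of this step gathers steps that start from two molecules, drawn from a public data set and recomputed at one level, in each of which, as here, two carbon-hydrogen bonds form, two carbon-hydrogen bonds break, a carbon-carbon single bond becomes a double bond and a carbon-carbon double bond becomes a single bond. The class takes in which changing bonds share an atom and leaves out all else in a structure; in size the members go up to 10 non-hydrogen atoms.

Now the partners, for my own later reference. One is isobutene, `[CH2:1]=[C:6](C)C`: C6 carries two methyl groups, and C1 is a methylene end, joined to C6 by the carbon-carbon double bond. The other is the geminal diol of acetaldehyde, `[CH3:5][CH:2](O)O`: C2 carries two hydroxyl groups, the hydrogen H2 and the carbon C5, and C5 is a methyl carbon with three hydrogens, one of them H5. Both hydrogens that change partners come from the diol, from neighbouring carbons. On that side, C2-H2 breaks and C5-H5 breaks, and C2-C5 rises to a double bond. On the isobutene side, H2-C6 forms and H5-C1 forms, and C6-C1 drops to a single bond. New in the products: a carbon-carbon double bond between C2, still bearing its hydroxyl groups, and the methylene carbon C5, in `C=C(O)O`; and in the alkane `C[CH:6](C)[CH3:1]`, which is isobutane, a hydrogen on C6 and a third hydrogen-bearing methyl position at C1, now a methyl carbon.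

In this class two molecules meet at the saddle point; its barriers here are measured from the separated molecules, at B3LYP-D3(BJ)/def2-SVP, gas phase, on that level's own geometries and harmonic frequencies. A barrier with zero-point energy is the electronic barrier plus the change in the energy that vibrations retain at absolute zero. For this step the calculation gives 48.3 kcal/mol in electronic energy and 44.1 kcal/mol with zero-point energy: its correction is -4.2 kcal/mol. Four in five of 74 counted steps of the class show a correction from -4.0 kcal/mol to -2.7 kcal/mol, median -3.3 kcal/mol; this step's correction lies under that range. An estimate for a further step of the class: its electronic barrier with 3.3 kcal/mol taken off, give or take 0.7 kcal/mol; at least four counted steps in five bear that out. 48.3 kcal/mol less 3.3 kcal/mol leaves 45.0 kcal/mol; computed: 44.1 kcal/mol; the gap, 0.9 kcal/mol, lies outside the margin. This step's electronic barrier is better taken from ωB97M-V/def2-TZVP, which on the same geometries gives 58.1 kcal/mol.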